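Start with what you can read off the drawing of `CC(=O)[C:4]([CH:9]=[CH2:6])=[CH2:8].CC(=O)OC[CH:2]=[O:5]>>CC(=O)OC[C@H:2]1[CH2:8][C:4](C(C)=O)=[CH:9][CH2:6][O:5]1`. C4 carries an acetyl group and is joined to the methylene end C8 and to C9, and C9 is joined in turn to the methylene end C6. In the other molecule, the aldehyde carbon C2 bears an acetoxymethyl group, and O5 is its carbonyl oxygen. Which bonds have to change? Two bonds form, C8-C2 and C6-O5. C4-C9 rises to a double bond, while C8-C4, C9-C6 and C2-O5 each drop to a single bond. The product carries a ring of six atoms with O5 in it.

The step drawn here, read from left to right, is a hetero-Diels-Alder reaction of a diene with a heterodienophile.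

What would you look for from the structures alone? The forecaster reasoned that the acetyl group would withdraw electron density from the diene, and that the acetoxymethyl group would deplete the aldehyde further. With both partners poor in electrons, neither normal nor inverse demand should be strongly favoured. The barrier should then lie above that of an unsubstituted diene with a simple aldehyde. The forecaster reasoned that the acetyl group would keep its conjugation with an alkene in the product, which should help the energy balance. The forecaster expected less energy to be released than in the parent reaction because the aldehyde carbon carries a substituent.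

So how high is the barrier? For the numbers that come, here the level is ωB97M-V/def2-TZVP//B3LYP-D3(BJ)/def2-SVP in the gas phase, energies are told in electronic energy and a barrier is measured from the separated molecules, save where something else is named. The transition state computed for this step is the exo one. The calculation gives a 22.5 kcal/mol barrier at ωB97M-V/def2-TZVP//B3LYP-D3(BJ)/def2-SVP in the gas phase, in electronic energy, above the separated molecules. The blind forecast of 27.0 kcal/mol for the barrier in electronic energy above the separated molecules at ωB97M-V/def2-TZVP//B3LYP-D3(BJ)/def2-SVP in the gas phase was 4.5 kcal/mol too high.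

But is that the only number you can call the barrier? Walk through the kinds of energy with me. Zero-point energy is the vibrational energy that a molecule keeps even at absolute zero. Include it and you arrive at a 24.3 kcal/mol barrier at ωB97M-V/def2-TZVP//B3LYP-D3(BJ)/def2-SVP in the gas phase, in electronic energy with zero-point energy, above the separated molecules. Enthalpy comes next, with a 23.6 kcal/mol barrier at ωB97M-V/def2-TZVP//B3LYP-D3(BJ)/def2-SVP in the gas phase, in enthalpy, above the separated molecules. Turn to free energy and you meet a 37.4 kcal/mol barrier at ωB97M-V/def2-TZVP//B3LYP-D3(BJ)/def2-SVP in the gas phase, in free energy (harmonic, 1 atm), above the separated molecules. Treat the low modes differently and you find a 38.5 kcal/mol barrier at ωB97M-V/def2-TZVP//B3LYP-D3(BJ)/def2-SVP in the gas phase, in free energy (low modes after Grimme, 1 atm), above the separated molecules. Now take the other standard state, and the harmonic treatment brings a 35.5 kcal/mol barrier at ωB97M-V/def2-TZVP//B3LYP-D3(BJ)/def2-SVP in the gas phase, in free energy (harmonic, 1 M), above the separated molecules. The remaining combination has a 36.6 kcal/mol barrier at ωB97M-V/def2-TZVP//B3LYP-D3(BJ)/def2-SVP in the gas phase, in free energy (low modes after Grimme, 1 M), above the separated molecules.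

What if you keep the geometries and change the method? The barrier in electronic energy above the separated molecules in the gas phase, always with the saddle point and the minima on both sides as optimised at B3LYP-D3(BJ)/def2-SVP, comes to 16.5 kcal/mol at B3LYP-D3(BJ)/def2-SVP, 15.5 kcal/mol at B3LYP-D3(BJ)/6-31G(d), 20.3 kcal/mol at ωB97X-D/def2-SVP, 23.0 kcal/mol at ωB97X-D/def2-TZVP and 22.5 kcal/mol at ωB97M-V/def2-TZVP. How do these compare with the level that produced the geometries? Take the smallest basis first: with B3LYP-D3(BJ)/def2-SVP as the reference, B3LYP-D3(BJ)/6-31G(d)//B3LYP-D3(BJ)/def2-SVP moves the barrier, counted from the separated molecules, by no more than 1.0 kcal/mol, in electronic energy in the gas phase: the two values count as about the same. Next comes the first range-separated entry, where with B3LYP-D3(BJ)/def2-SVP as the reference, ωB97X-D/def2-SVP//B3LYP-D3(BJ)/def2-SVP gives a barrier, counted from the separated molecules, that is 3.8 kcal/mol higher, in electronic energy in the gas phase. Its partner with the triple-zeta basis completes the comparison: with B3LYP-D3(BJ)/def2-SVP as the reference, ωB97X-D/def2-TZVP//B3LYP-D3(BJ)/def2-SVP gives a barrier, counted from the separated molecules, that is 6.5 kcal/mol higher, in electronic energy in the gas phase.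

Where does the step lead? It ends with a reaction energy of -26.9 kcal/mol at ωB97M-V/def2-TZVP//B3LYP-D3(BJ)/def2-SVP in the gas phase, in electronic energy, between the minima at the two ends of the path. The same path shows a reaction energy of -25.5 kcal/mol at B3LYP-D3(BJ)/def2-SVP in the gas phase, in electronic energy, between the minima at the two ends of the path. The step also has a reaction energy of -33.9 kcal/mol at ωB97M-V/def2-TZVP//B3LYP-D3(BJ)/def2-SVP in the gas phase, in electronic energy, between the separate, relaxed molecules of the two sides. The blind forecast of -22.0 kcal/mol for the reaction energy in electronic energy between the separate, relaxed molecules of the two sides at ωB97M-V/def2-TZVP//B3LYP-D3(BJ)/def2-SVP in the gas phase was 11.9 kcal/mol too high.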